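The forecaster's first thought on seeing the structures was of which ends should join. The reaction as drawn is `C=CC[N:7]=[N+:3]=[N-:1].C[C:8](CO)=[CH2:2]>>C=CC[N:7]1[N:3]=[N:1][C@@:8](C)(CO)[CH2:2]1`. The step drawn here, read from left to right, is a 1,3-dipolar cycloaddition of an azide to an alkene. Partner A is `C=CC[N:7]=[N+:3]=[N-:1]`, which bears N1, N3 and N7, and partner B is `[CH2:2]=[C:8](C)CO`, which bears C2 and C8.

Partner A carries an allyl group on N7, and its chain of three nitrogens runs from N7 through N3 to the terminal N1. Partner B has a methylene end, C2, and an internal carbon, C8, which bears a methyl group and a hydroxymethyl group. In the drawn product N7 is bonded to C2 and N1 to C8, so two bonds form and a ring of five atoms closes, made of three nitrogens and two carbons. N7-N3 drops to a single bond, and C2-C8 drops to a single bond. The product ring has a double bond between N3 and N1. In the product C8 bears the methyl group, the hydroxymethyl group, N1 and C2. The carbon-carbon double bond of the allyl group is drawn alike on both sides.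

From these structures the forecaster reasoned that neither partner would exert a strong push or pull on the other. The forecaster judged this addition to be intrinsically sluggish. It also expected the functional to place the barrier a little on the high side. From these two thoughts a single barrier height was expected. On the bonds, the forecaster reasoned that N7-C2 would form more readily because C2 was the unsubstituted methylene end. The forecaster thought that N1-C8 would trail because C8 was the more hindered carbon. The methyl and hydroxymethyl groups on C8 were thought to stabilise partial radical or cationic character there. N7-C2 should therefore be the shorter bond at the transition state, and N1-C8 should stand at a greater length. The forecaster pictured two long forming bonds at the transition state. It also expected little pyramidalization at C8 and a reaction that would be only moderately exothermic. The forecaster concluded that the transition state would be central between reactant and product.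

The calculation can now speak to each of these points in turn. In what comes next, the level is ωB97M-V/def2-TZVP//B3LYP-D3(BJ)/def2-SVP in the gas phase, the energies are given in electronic energy and a barrier is counted from the separated molecules, unless something else is named. Bending each molecule into its saddle-point shape is one term of the climb, and the contact between the bent molecules is the other. The 21.8 kcal/mol of electronic energy to distort partner A, the 7.7 kcal/mol of electronic energy to distort partner B and the electronic interaction energy of -18.0 kcal/mol between them add up to the barrier of 11.5 kcal/mol in electronic energy above the separated molecules at B3LYP-D3(BJ)/def2-SVP in the gas phase. The electronic distortion energy of partner A at B3LYP-D3(BJ)/def2-SVP in the gas phase, 21.8 kcal/mol, is larger than that of partner B, 7.7 kcal/mol. The main value of the calculation for the climb is a barrier of 19.8 kcal/mol in electronic energy above the separated molecules at ωB97M-V/def2-TZVP//B3LYP-D3(BJ)/def2-SVP in the gas phase. The blind forecast of 28.0 kcal/mol for the barrier in electronic energy above the separated molecules at ωB97M-V/def2-TZVP//B3LYP-D3(BJ)/def2-SVP in the gas phase lies 8.2 kcal/mol over the calculated value. Over the whole step the calculation gives a reaction energy of -34.9 kcal/mol in electronic energy between the separate, relaxed molecules of the two sides at ωB97M-V/def2-TZVP//B3LYP-D3(BJ)/def2-SVP in the gas phase.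

The geometry of the saddle point comes next, with the bond that joins N7 to the methylene end. The optimised structure has N7-C2 at 2.15 Å at the transition state. The forecast of 2.15 Å for N7-C2 is exactly the calculated value and counts as a hit. At the other end of partner A the structure shows N1-C8 at 2.21 Å. The forecast of 2.35 Å for N1-C8 is 0.14 Å longer than the calculated value and counts as a hit. N7-C2 at the transition state, 2.15 Å, is shorter than N1-C8, 2.21 Å. The closed ring has N7-C2 at 1.46 Å at the product end of the path and N1-C8 at 1.50 Å.

By bond order is meant the Wiberg bond order in the IAO basis, by charge the IAO charge, at B3LYP-D3(BJ)/def2-SVP. For the two new bonds, the bond order of N7-C2 at the transition state, 0.32, and that of N1-C8, 0.32, are about the same. Bonds already present in the two molecules show a bond order of 1.45 for N7-N3 at the transition state, a bond order of 1.53 for C2-C8 and a bond order of 2.05 for N3-N1. Charge moves between the molecules as well: partner A has taken up 0.06 e of charge at the transition state, and partner B has given up 0.06 e of charge at the transition state. Along the path the bonds change in one stage, and the saddle point carries a single imaginary frequency of 380i cm-1. N7-C2 makes up 42% of the stretching of the two forming bonds in the imaginary mode, and N1-C8 makes up 58% of the stretching of the two forming bonds in the imaginary mode. How far have the forming bonds come at the saddle point? N7-C2 has made 33% of its change in bond order at the transition state, and N1-C8 has made 34% of its change in bond order. On average the two forming bonds stand at 33% of their change in bond order. The blind forecast that the transition state would be central does not hold: the saddle point is early.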